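You asked how the benzene ring gets past its neighbour in this molecule, and the answer starts at the drawing: `CCCn1c(=O)c2ccc(N)[n:6][c:5]2[n:8](-[c:3]2[c:2]([O:10][CH3:12])ccc(OC)[cH:11]2)[c:1]1=[O:4]`. Both energies and geometries were produced by a neural network potential, OrbMol v2. Begin at the far end, with the propyl chain. It sits on a ring nitrogen held between a pair of carbonyl carbons. Follow the ring from that nitrogen in one direction and you reach C1, which carries the oxygen O4 and is bonded to N8. Follow it the other way, through the other carbonyl carbon, and you enter the fused pyridine ring, which has an amino group on the carbon beside N6. N6 is bonded to C5, a fusion carbon, and C5 is bonded to N8 as well. From N8 a single bond runs to C3 of the benzene ring, and N8-C3 is the moving part. What happens here is a biaryl-type turn through the plane. Of the four atoms beside the axis, C5 belongs to a fused ring, C1 bears a carbonyl oxygen, C2 bears a methoxy group and C11 bears a hydrogen. The benzene ring also holds another methoxy group, on the carbon bonded to C11. In the flat form C5 lines up with C11, and C1 with C2.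

The drawing leaves several things open. How far do the ring planes turn on the way through? Does the axis bond stretch, and do the angles at N8 open? How tight do the meeting edges get? Does any other group move along with the ring? What does the passage cost?

Take the shape first. The angle between the two ring planes is about 85° in the form it leaves, 13° at the transition state and about 80° in the form it reaches. At the transition state the torsion angle C5-N8-C3-C2 comes to -176°. In the form it leaves N8-C3 is 1.43 Å, at the transition state 1.44 Å, in the form it reaches 1.43 Å. The angle C5-N8-C3 is 120° in the form it leaves, 119° in the transition structure and 120° in the form it reaches. On the edge where C5 faces C11, the closest contact at the transition state is N6···H11 at 2.23 Å. At the transition state, where C1 meets C2, O4···H12 is down to 2.59 Å. A turn about C2-O10 comes with the motion. The potential was trained to match ωB97M-V/def2-TZVPD.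

Now we can turn to the energies. Counting starts at the first minimum, in gas-phase electronic energy. The passage takes a climb of 26.0 kcal/mol to the saddle point. The barrier belongs to a single starting conformer. The second minimum sits 1.7 kcal/mol above the first, and the profile lists 24.3 kcal/mol for the reverse step. A second flat form, C5 beside C2, was left out.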